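At the reactant end of the path, before any bond has started to change, the molecule is an open-chain cation: a ketone protonated on oxygen, its central carbon flanked by two alkenyl arms. The reaction as drawn is `[OH+]=C([CH:2]=[CH2:1])/[CH:4]=[CH:6]/[Br:8]>>OC1=[CH:4][C@@H:6]([Br:8])[CH2:1][CH+:2]1`. The step drawn here, read from left to right, is a Nazarov cyclisation.

Take the reactant atom by atom. The central carbon has no label of its own, and it is double-bonded to the oxygen, which holds one hydrogen and, as drawn, the formal positive charge. On one side stands the unsubstituted vinyl arm: C2 is bonded to the central carbon and carries one hydrogen, C1-C2 is a double bond, and C1 is a terminal methylene end with no other group. On the other side stands the substituted arm: C4 is bonded to the central carbon and carries one hydrogen, C4-C6 is a double bond, and C6 carries one hydrogen and the bromine atom Br8. Across C4-C6 the bromine and the central carbon are drawn trans. Of the two outer atoms of the chain, C1 bears only hydrogens and C6 bears bromine.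

One new bond forms in this step, C1-C6, and it joins those two outer atoms. C1-C2 drops to a single bond. C4-C6 drops to a single bond. The open chain becomes a five-membered carbocycle. Going round the product, the central carbon is joined to C4 and C2, C4 to C6, C6 to C1, and C1 to C2. The central carbon now carries a neutral hydroxy group and is double-bonded to C4, which gives an enol unit as drawn. C6 is a saturated stereocentre holding one hydrogen and Br8, drawn as a single configuration. C1 is a methylene group within the ring. C2 carries one hydrogen and, as drawn, the formal positive charge, and it stands next to the carbon with the hydroxy group. The bromine stands on one end of the new bond, and the other end bears only hydrogens.

At B3LYP-D3(BJ)/def2-SVP in the gas phase: electronic energies, counted from the minimum at the reactant end of the path; a bond's progress is the share made of its change in Wiberg bond order between the path's two ends. This step's barrier is 21.4 kcal/mol and its reaction energy +4.4 kcal/mol. At the saddle point C1-C6 measures 2.02 Å (bond order 0.49). At the saddle point the forming bond has come 48% of its way; its class, 34 steps computed alike, has a median of 45%, with eight of ten from 36% to 51%: this step lies inside that span. Of these steps the half with a reaction energy of -2.8 kcal/mol or under has its saddle points at a median of 38%, the other half at 48%: in this class the bonds have come less far at the saddle points of the steps with the lower reaction energies; this step is of the half with the higher reaction energies. Taken class by class, 87 classes computed alike: the classes' saddle points lie at a median of 27% in the third with the most downhill median reaction energies (-107.9 kcal/mol to -31.5 kcal/mol), 39% in the middle third, 51% in the third at the uphill end (-9.5 kcal/mol to +39.7 kcal/mol); this step's class, at -2.8 kcal/mol, belongs to the last third; for related steps textbooks know this direction, the more downhill the earlier the saddle point, as the Hammond postulate.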